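`CC(C)[N-:3]/[N+:7](C)=[N:2]/C.Cl[C:9]#[CH:6]>>CC(C)[N:3]1[N:7](C)[N:2](C)[CH:6]=[C:9]1Cl`

`C/[N:2]=[N+:7](\C)[N-:3]C(=O)C(F)(F)F.Cl[C:9]#[CH:6]>>C[N:2]1[N:7](C)[N:3](C(=O)C(F)(F)F)[C:9](Cl)=[CH:6]1`

The two reactions shown share their class: either one, taken from left to right as drawn, is a 1,3-dipolar cycloaddition of an azimine to an alkyne.

The isopropyl member and the trifluoroacetyl member share one alkyne and one chain of three nitrogen atoms. On the left-hand side of each reaction stand two separate molecules: an azimine with the chain of N2, N7 and N3, drawn with a double bond N2-N7, a positive charge on N7 and a negative charge on N3, and the alkyne, whose triple bond C6-C9 has hydrogen on C6 and chlorine on C9. On the right-hand side of each stands one neutral molecule, a five-membered ring of N3, N7, N2, C6 and C9. That ring holds two bonds absent from the left-hand side: N2-C6 and N3-C9. In the same drawing N2-N7 drops to a single bond, C6-C9 is a double bond in place of the triple bond, and both formal charges are gone. No link between atoms is lost outright as drawn. The one group that differs is the substituent on N3: isopropyl in the isopropyl member, trifluoroacetyl in the trifluoroacetyl member. On the left-hand side it sits on N3, the negatively charged end of the azimine; on the right-hand side it sits on the same atom, now a ring nitrogen joined to C9. On both sides it therefore stands directly on an atom whose bonds change.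

Neither the kind of energy nor the medium changes: each number is an electronic reaction energy in the gas phase; structures are not part of the comparison: reactants and products are those optimised at B3LYP-D3(BJ)/def2-SVP for both levels; a reaction energy is, for both members, the difference between the separate, relaxed molecules of the two sides, left-hand side subtracted from right-hand side; which member has the lower, that is the more negative, reaction energy is said only for differences above 1.0 kcal/mol. For the reaction energy at M06-2X/def2-TZVP the calculation returns -58.7 kcal/mol for the isopropyl member and -59.7 kcal/mol for the trifluoroacetyl member: too close to call, the difference being 1.0 kcal/mol. At ωB97M-V/def2-TZVP, -61.4 kcal/mol is computed as the reaction energy of the isopropyl member, -63.2 kcal/mol as that of the trifluoroacetyl member; the two differ by 1.8 kcal/mol, with the trifluoroacetyl member the lower. The difference, the trifluoroacetyl member's reaction energy less the isopropyl member's, is itself a reaction energy: that of a formal exchange, the trifluoroacetyl member's reaction run forwards and the isopropyl member's run backwards. The shifts from M06-2X/def2-TZVP to ωB97M-V/def2-TZVP are -2.7 kcal/mol (the isopropyl member) and -3.5 kcal/mol (the trifluoroacetyl member); that takes the difference from -1.0 kcal/mol to -1.8 kcal/mol: a change of 0.8 kcal/mol. For this class the count runs over 570 pairs, which draw on 377 reactions: this change of level shifts a reaction energy by 2.8 kcal/mol and the difference within a pair by 0.3 kcal/mol, median sizes; in eight pairs out of ten the difference changes by at most 0.7 kcal/mol; a lower member is named at M06-2X/def2-TZVP in 473 pairs; at ωB97M-V/def2-TZVP that member stays lower in 444, gives way in none, and the call is too close in 29; this pair is one of the pairs counted for the class. If a pair is a new one of this class, the difference at M06-2X/def2-TZVP is kept as the estimate at ωB97M-V/def2-TZVP, with 0.7 kcal/mol either way covering eight cases out of ten; of the 473 ranked pairs the ranking survives in 444; for a single reaction energy the median shift is 2.8 kcal/mol: at least twice a difference's 0.3 kcal/mol; the accuracy of either level is not what these counts test. This pair's own difference changes by 0.8 kcal/mol between the two settings, outside the rule's 0.7 kcal/mol; the call is too close at M06-2X/def2-TZVP; at ωB97M-V/def2-TZVP the lower reaction energy belongs to the trifluoroacetyl member.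

How often such an estimate holds was counted on some computed cases of the class; for further cases it may hold less often.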